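`Clc1ccc(-[c:8]2nc[cH:1][n:3][n:4]2)cc1.c1csc([C:5]#[CH:6])c1`

C8-C5 and C1-C6 have to be made, and C8-N4 and N3-C1 have to be broken, in the step `Clc1ccc(-[c:8]2nc[cH:1][n:3][n:4]2)cc1.c1csc([C:5]#[CH:6])c1>>Clc1ccc(-[c:8]2nc[cH:1][cH:6][c:5]2-c2cccs2)cc1.[N:3]#[N:4]`. What can the drawing alone settle? The ring of six atoms joins C8 and C1 through N4 and N3 on one side. C8 carries the chlorinated benzene ring. C5 and C6 are the two carbons of the triple bond, C5 carrying the sulfur ring and C6 a hydrogen. In the product, C5 and C6 stand in the ring where N4 and N3 stood, and N3 and N4 leave as dinitrogen.

Before any number, the step needs its name and its path. The step drawn here, read from left to right, is a Diels-Alder reaction of a triazine or pyridazine with an alkyne in which dinitrogen leaves in the same kinetic step. From the saddle point the path followed at this level leads down to the aromatic ring and dinitrogen and passes the bicyclic adduct's geometry without stopping at a minimum.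

Three questions stand open. How high does the saddle point stand, in which kind of energy, and counted from what? A barrier without those answers is an unfinished statement. Here the level is ωB97M-V/def2-TZVP//B3LYP-D3(BJ)/def2-SVP in the gas phase, energies are told in electronic energy and a barrier is measured from the separated molecules, save where something else is named. The calculation has a barrier that comes to 22.4 kcal/mol above the separated molecules, in electronic energy at ωB97M-V/def2-TZVP//B3LYP-D3(BJ)/def2-SVP in the gas phase.

What has to be added to a bare electronic energy? Zero-point energy is the energy of vibration that a molecule keeps even in its lowest vibrational state. With that term included, the saddle point lies at a barrier that comes to 23.0 kcal/mol above the separated molecules, in electronic energy with zero-point energy at ωB97M-V/def2-TZVP//B3LYP-D3(BJ)/def2-SVP in the gas phase. Next in line stands a barrier that comes to 22.5 kcal/mol above the separated molecules, in enthalpy at ωB97M-V/def2-TZVP//B3LYP-D3(BJ)/def2-SVP in the gas phase. Free energy comes after that, and here the count brings a barrier that comes to 37.1 kcal/mol above the separated molecules, in free energy (harmonic, 1 atm) at ωB97M-V/def2-TZVP//B3LYP-D3(BJ)/def2-SVP in the gas phase. And the low modes? Their treatment gives a barrier that comes to 37.8 kcal/mol above the separated molecules, in free energy (low modes after Grimme, 1 atm) at ωB97M-V/def2-TZVP//B3LYP-D3(BJ)/def2-SVP in the gas phase. What of the standard state? Under the other one, the harmonic treatment brings a barrier that comes to 35.2 kcal/mol above the separated molecules, in free energy (harmonic, 1 M) at ωB97M-V/def2-TZVP//B3LYP-D3(BJ)/def2-SVP in the gas phase. The low-mode treatment, under that same state, brings a barrier that comes to 35.9 kcal/mol above the separated molecules, in free energy (low modes after Grimme, 1 M) at ωB97M-V/def2-TZVP//B3LYP-D3(BJ)/def2-SVP in the gas phase.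

Each of these counts from the separated molecules. What other starting point is there? The calculation places a barrier that comes to 29.6 kcal/mol above the complex of the two partners, in electronic energy at ωB97M-V/def2-TZVP//B3LYP-D3(BJ)/def2-SVP in the gas phase. Enthalpy, asked from that zero, answers with a barrier that comes to 28.5 kcal/mol above the complex of the two partners, in enthalpy at ωB97M-V/def2-TZVP//B3LYP-D3(BJ)/def2-SVP in the gas phase. Free energy, asked from that zero, answers with a barrier that comes to 32.8 kcal/mol above the complex of the two partners, in free energy (harmonic, 1 M) at ωB97M-V/def2-TZVP//B3LYP-D3(BJ)/def2-SVP in the gas phase.

And at the level of the geometries, how far apart do the two zeros lie? Counted from the complex of the two partners the barrier in electronic energy at B3LYP-D3(BJ)/def2-SVP in the gas phase is 9.8 kcal/mol higher than counted from the separated molecules. The depth of the complex is no sharp number here: in a double-zeta basis close partners borrow each other's basis functions, and that lowers both the complex and the transition state by a few kcal/mol against the separated molecules.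

Where does the step lead? The path closes with a reaction energy that comes to -86.8 kcal/mol between the minima at the two ends of the path, in electronic energy at B3LYP-D3(BJ)/def2-SVP in the gas phase. The step has a reaction energy that comes to -92.4 kcal/mol between the minima at the two ends of the path, in electronic energy at ωB97M-V/def2-TZVP//B3LYP-D3(BJ)/def2-SVP in the gas phase.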